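As drawn, the reactant `CC(C)(C)O[C:9]([CH2:2][O:7][CH:3]=[CH2:8])=[CH2:6]` is an ether in which O7 joins the vinyl carbon C3 to the methylene carbon C2. C3 carries a double bond to the terminal methylene C8. C2 is bonded to C9, which bears the tert-butoxy group and a double bond to the terminal methylene C6. The product `CC(C)(C)O[C:9](=[CH2:2])[CH2:6][CH2:8][CH:3]=[O:7]` keeps the tert-butoxy group on C9 and ends in an aldehyde at C3. Reading one structure against the other, C8-C6 forms and O7-C2 breaks. C3-O7 rises to a double bond, and C2-C9 rises to a double bond. C8-C3 drops to a single bond, and C9-C6 drops to a single bond. The reacting atoms C8, C3, O7, C2, C9 and C6 form a ring of six atoms at the transition state, and the path treated in this case has the boat shape.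

From the structures alone, the forecaster pictured some positive character on the allyl part as the carbon-oxygen bond gives way. The forecaster mistakenly reasoned that the lone pair of the tert-butoxy oxygen on the central allyl carbon should stabilise that character, though an allyl unit carries such charge on its end carbons and cannot spread it onto that oxygen; on that premise it argued that the barrier should come down somewhat against an unsubstituted ether of this kind. It reasoned further that the boat arrangement would overlap less well than the staggered alternative and would therefore add a cost. For the reaction energy, the forecaster argued that turning a vinyl ether into a carbonyl group, with a new carbon-carbon bond in place of a carbon-oxygen one, should release energy.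

A barrier can be quoted only once its convention is fixed: the level is ωB97M-V/def2-TZVP//B3LYP-D3(BJ)/def2-SVP in the gas phase and the energies are given in electronic energy, unless something else is named; a barrier is counted from the reactant at its lowest located minimum. For the boat saddle point the calculation gives a barrier in electronic energy above the reactant at its lowest located minimum at ωB97M-V/def2-TZVP//B3LYP-D3(BJ)/def2-SVP in the gas phase that comes to 39.1 kcal/mol. The blind forecast of 32.0 kcal/mol for the barrier in electronic energy above the reactant at its lowest located minimum at ωB97M-V/def2-TZVP//B3LYP-D3(BJ)/def2-SVP in the gas phase lies 7.1 kcal/mol under the calculated value. Between the two minima the computed result is a reaction energy in electronic energy between the separate, relaxed molecules of the two sides at ωB97M-V/def2-TZVP//B3LYP-D3(BJ)/def2-SVP in the gas phase that comes to -19.9 kcal/mol. On that quantity, the blind forecast of -18.0 kcal/mol for the reaction energy in electronic energy between the separate, relaxed molecules of the two sides at ωB97M-V/def2-TZVP//B3LYP-D3(BJ)/def2-SVP in the gas phase lies 1.9 kcal/mol over the calculated value and counts as a hit.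

The same saddle point yields other values when the geometries are kept and the level is exchanged: the barrier in electronic energy above the reactant at its lowest located minimum in the gas phase, always with the saddle point and the minima on both sides as optimised at B3LYP-D3(BJ)/def2-SVP, comes to 33.2 kcal/mol at B3LYP-D3(BJ)/def2-SVP, 31.4 kcal/mol at B3LYP-D3(BJ)/6-31G(d), 40.7 kcal/mol at ωB97X-D/def2-SVP, 39.3 kcal/mol at ωB97X-D/def2-TZVP and 39.1 kcal/mol at ωB97M-V/def2-TZVP. Set against the level of the geometry itself, going from B3LYP-D3(BJ)/def2-SVP to B3LYP-D3(BJ)/6-31G(d)//B3LYP-D3(BJ)/def2-SVP, in electronic energy in the gas phase, lowers the barrier, counted from the reactant at its lowest located minimum, by 1.8 kcal/mol. With the other functional in the same basis, going from B3LYP-D3(BJ)/def2-SVP to ωB97X-D/def2-SVP//B3LYP-D3(BJ)/def2-SVP, in electronic energy in the gas phase, raises the barrier, counted from the reactant at its lowest located minimum, by 7.5 kcal/mol. In the triple-zeta basis, going from B3LYP-D3(BJ)/def2-SVP to ωB97X-D/def2-TZVP//B3LYP-D3(BJ)/def2-SVP, in electronic energy in the gas phase, raises the barrier, counted from the reactant at its lowest located minimum, by 6.1 kcal/mol.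

The medium is the remaining variable covered. For acetonitrile, going from the gas phase to a conductor-like polarizable continuum model of acetonitrile at B3LYP-D3(BJ)/def2-SVP, in electronic energy, lowers the barrier, counted from the reactant at its lowest located minimum, by 1.5 kcal/mol, and going from the gas phase to the SMD (solvation model based on density) continuum model of acetonitrile at B3LYP-D3(BJ)/def2-SVP, in electronic energy, lowers the barrier, counted from the reactant at its lowest located minimum, by 1.3 kcal/mol. For toluene, going from the gas phase to a conductor-like polarizable continuum model of toluene at B3LYP-D3(BJ)/def2-SVP, in electronic energy, moves the barrier, counted from the reactant at its lowest located minimum, by 0.8 kcal/mol, which counts as about the same, and going from the gas phase to the SMD (solvation model based on density) continuum model of toluene at B3LYP-D3(BJ)/def2-SVP, in electronic energy, moves the barrier, counted from the reactant at its lowest located minimum, by 0.8 kcal/mol, which counts as about the same.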